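`O=[C:7]1[O:1][CH2:8][C@H:4]1c1ccccn1>>O=[C:7]=[O:1].c1ccc([CH:4]=[CH2:8])nc1`

`CCC[C@H:4]1[CH2:8][O:1][C:7]1=O>>CCC[CH:4]=[CH2:8].O=[C:7]=[O:1]`

Each of the two reactions drawn here, read from left to right, is a loss of carbon dioxide from a beta-lactone ([2+2] cycloreversion to an alkene).

Same in both: a four-membered ring of C7, O1, C8 and C4, with a carbonyl oxygen on C7, so the ring is a cyclic ester. C8 is a methylene carbon, and C4 carries one hydrogen plus the substituent. All the reacting atoms are these four ring atoms, with identical labels in both drawings. Two bonds break, C4-C7 and C8-O1, which are opposite edges of the ring. C4-C8 rises to a double bond. O1-C7 rises to a double bond as well. Each of those two atom pairs is already bonded in the ring, so no new connection appears.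

The one change is the group on C4. In the 2-pyridyl member it is a pyridine ring, joined through the ring carbon next to nitrogen. In the propyl member it is an unbranched chain of three carbons, joined through its end carbon. Either way the group sits directly on a reacting atom, C4, whose bond to C7 breaks.

Products: C7, O1 and the carbonyl oxygen leave as carbon dioxide. The other product is an alkene with its double bond between C4 and C8 and the group still on C4: vinylpyridine, with the vinyl group on the carbon next to nitrogen, from the 2-pyridyl member, and pentene, with the double bond at the chain end, from the propyl member.

Gaps of 1.0 kcal/mol or less are left uncalled; both kinds of energy are computed on one set of geometries, optimised at B3LYP-D3(BJ)/def2-SVP, with the harmonic frequencies from there; a barrier means, for both members, the height above the reactant at its lowest located minimum; the barriers are given at B3LYP-D3(BJ)/def2-SVP, in the gas phase, all of them; 298.15 K and 1 atm, ideal gas, are the conditions of the free energies.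

In electronic energy one finds a barrier of 36.6 kcal/mol for the 2-pyridyl member and of 40.7 kcal/mol for the propyl member; the gap is 4.1 kcal/mol, and the lower barrier is the 2-pyridyl member's.

In free energy the calculation gives 33.8 kcal/mol for the 2-pyridyl member and 37.5 kcal/mol for the propyl member: the two lie 3.7 kcal/mol apart, and the 2-pyridyl member has the lower barrier.

The 2-pyridyl member's barrier moves by -2.8 kcal/mol from electronic energy to free energy, the propyl member's by -3.2 kcal/mol; taken as the propyl member's barrier less the 2-pyridyl member's, the gap is +4.1 kcal/mol in electronic energy and +3.7 kcal/mol in free energy, a move of 0.4 kcal/mol.

Among 196 counted pairs that 106 reactions of the class form, a barrier's move has a median size of 3.1 kcal/mol, a gap's move one of 0.3 kcal/mol, and eight of ten gaps move by no more than 0.7 kcal/mol; among the 151 pairs with a called gap in electronic energy the order is the same in free energy for 142, the other way round for none and too close to call for 9; this pair is one of those counted.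

Should a further pair of this class come up, the gap in free energy is usually found within 0.7 kcal/mol of the gap in electronic energy; a barrier by itself moves by 3.1 kcal/mol in the median, at least twice as far as a gap (0.3 kcal/mol); what is counted is what the change of the kind of energy does to a pair's gap, not the error of the harmonic treatment.

For this pair the gap's move is 0.4 kcal/mol: within the 0.7 kcal/mol that covers eight cases of ten; the pair's order holds: the 2-pyridyl member has the lower barrier in electronic energy and in free energy.

How often such an estimate holds was counted on some computed cases of the class; for further cases it may hold less often.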